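In `CC(=O)[C:4]#[N+:8][O-:5]` an acetyl group sits on C4, the carbon of the C4-N8 triple bond, while N8 bears a formal positive charge and the attached O5 a formal negative charge. In `C[C:3]#[C:1]C#N` the triple bond C3-C1 has a methyl group on C3 and a cyano group on C1. The product as drawn is `CC(=O)[c:4]1[n:8][o:5][c:1](C#N)[c:3]1C`. As drawn, from left to right, this step is a 1,3-dipolar cycloaddition of a nitrile oxide to an alkyne. Two bonds form between the two molecules. C4-C3 forms between the carbon bearing the acetyl group and the carbon bearing the methyl group, and these two substituted carbons stand side by side in the product. O5-C1 forms between the negatively charged oxygen and the carbon bearing the cyano group, which places that carbon next to the oxygen. The triple bonds C4-N8 and C3-C1 each drop to a double bond in a localised drawing of the product. The product has a ring of five atoms, with N8 bonded to O5, and it carries no formal charges.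
Every barrier is taken from the separated molecules; the geometries are those optimised in the gas phase, and a solvent model enters by single-point energies on them; the level is B3LYP-D3(BJ)/def2-SVP throughout, and the kind of energy is electronic. This step has a barrier of 10.4 kcal/mol in the gas phase and one of 11.4 kcal/mol in a conductor-like polarizable continuum model of toluene; that makes a shift of +1.0 kcal/mol. Across the 285 steps counted in this class, the barrier shifts by a median of +1.1 kcal/mol, in eight of ten steps by +0.6 kcal/mol to +1.6 kcal/mol; this step is one of the counted; it lies within that span. Turning to a further step of this class, the barrier in the gas phase plus 1.1 kcal/mol serves as the estimate of the one in the conductor-like model of toluene, in most cases within 0.5 kcal/mol, the span's greatest distance from the median; the margin tells how well the one medium's barrier can stand in for the other's, nothing on the continuum model's accuracy. Worked through for this step, 10.4 kcal/mol plus 1.1 kcal/mol equals 11.5 kcal/mol; the barrier computed in the conductor-like model of toluene is 11.4 kcal/mol, so that 0.1 kcal/mol lies between the two, inside the margin; the barrier in the gas phase, left as it is, lies 1.0 kcal/mol from the value computed in the conductor-like model of toluene.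

How often such an estimate holds was counted on some computed cases of the class; for further cases it may hold less often.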